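`CO[C@H:9]1[CH:7]=[C:1](C(=O)N(C)C)[C:4]1=O>>CO/[CH:9]=[CH:7]/[C:1](C(=O)N(C)C)=[C:4]=O`

`CO[C:1]1=[CH:7][C@@H:9](OC)[C:4]1=O>>CO[C:1](/[CH:7]=[CH:9]/OC)=[C:4]=O`

The two reactions drawn here belong to one class: read from left to right, each is an electrocyclic ring opening of a cyclobutenone to a vinylketene.

Same in the dimethylcarbamoyl member and the methoxy member: a four-membered carbocyclic ring holding a ketone, one ring double bond, and one saturated ring carbon with a methoxy group and a hydrogen on it. The labels mean the same thing in both. C4 is the carbonyl carbon, C9 the saturated carbon with that methoxy group, C7 the ring alkene carbon with a hydrogen, and C1 the other alkene carbon. Going round the ring: C1, C4, C9, C7, back to C1. The bond change is also shared. C4-C9 breaks and no new bond forms. C4-C1 rises to a double bond, C7-C9 rises to a double bond, and C1-C7 drops to a single bond.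

The one changed group sits on C1: a dimethylcarbamoyl group, attached through its carbonyl carbon, in the dimethylcarbamoyl member; a methoxy group, attached through its oxygen, in the methoxy member. C1 is no end of C4-C9, but it is bonded directly to C4, which is. Each product is an open chain: C4 is the ketene carbon with its oxygen, double-bonded to C1; C1 holds the changed group and C7; C7 is double-bonded to C9, and C9 holds the methoxy group it had in the ring.

The kind of energy and the level stay the same throughout: electronic energy, at B3LYP-D3(BJ)/def2-SVP; no structure is optimised anew in the solvent model: the geometries are the gas-phase ones; the zero of both barriers is the reactant at its lowest located minimum; at 1.0 kcal/mol or less a gap counts as too close to call. In the gas phase, the dimethylcarbamoyl member has a barrier of 20.2 kcal/mol and the methoxy member one of 25.3 kcal/mol; between the two lies a gap of 5.1 kcal/mol, the dimethylcarbamoyl member being the lower. In a conductor-like polarizable continuum model of toluene the barrier is 19.7 kcal/mol for the dimethylcarbamoyl member and 25.3 kcal/mol for the methoxy member; between the two lies a gap of 5.6 kcal/mol, the dimethylcarbamoyl member being the lower. From the gas phase to the conductor-like model of toluene the dimethylcarbamoyl member's barrier moves by -0.5 kcal/mol and the methoxy member's by 0.0 kcal/mol; the methoxy member's barrier less the dimethylcarbamoyl member's makes a gap of +5.1 kcal/mol before the change and of +5.6 kcal/mol after, a move of 0.5 kcal/mol. Over 350 counted pairs, made of 307 reactions of this class, a gap moves by 0.2 kcal/mol in the median where a barrier moves by 0.8 kcal/mol (sizes alone), and by 0.4 kcal/mol or less in eight pairs of ten; of the 237 pairs whose gap is called in the gas phase, the order in the conductor-like model of toluene is the same in 224, the reverse in none and too close to call in 13; this pair is one of those counted. With a further pair of the class in view, the gap in the gas phase stands for the gap in the conductor-like model of toluene, give or take 0.4 kcal/mol in eight cases of ten; the barriers themselves move at least twice as far: 0.8 kcal/mol in the median against 0.2 kcal/mol; these numbers are on the change of medium alone, not on how true the continuum model is. With 0.5 kcal/mol, the move of this pair's gap lies beyond the allowance of 0.4 kcal/mol; the order of the two holds, with the dimethylcarbamoyl member the lower in the gas phase as in the conductor-like model of toluene.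

How often such an estimate holds was counted on some computed cases of the class; for further cases it may hold less often.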